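`[CH2:9]=[CH:5][CH:2]=[CH2:3].C/[N:7]=[CH:8]/C1OCCO1`

Note to self on the four imine cycloadditions: read the drawings before touching any energy. The diene is `[CH2:9]=[CH:5][CH:2]=[CH2:3]` in every member, with a bare methylene end at C3 and another at C9. On the imine side, N7 carries a methyl group, and C8 carries one hydrogen plus the group that varies. That group sits directly on a reacting atom, and nothing else about the partners changes from member to member.

The first member, drawn whole: `[CH2:9]=[CH:5][CH:2]=[CH2:3].C/[N:7]=[CH:8]/C1OCCO1>>C[N:7]1[CH2:3][CH:2]=[CH:5][CH2:9][C@@H:8]1C1OCCO1`. Two bonds form, C9-C8 and C3-N7, and a six-membered ring closes with the methyl group on its nitrogen and the varied group on C8. C8-N7 drops to a single bond, C9-C5 and C2-C3 drop to single bonds, and C5-C2 rises to a double bond.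

Now the imine partners. In `C/[N:7]=[CH:8]/C1OCCO1`, C8 is bonded to a ring carbon that bears two oxygens, inside a five-membered ring. In `C/[N:7]=[CH:8]/c1cccc(F)c1`, C8 is bonded straight to a benzene ring with a fluorine on it. Both `C/[N:7]=[CH:8]/C1CC1` and `C/[N:7]=[CH:8]/C1CCC1` put a saturated carbon ring on C8, of three and of four carbons. Two pairs, then: the 1,3-dioxolan-2-yl and 3-fluorophenyl groups, which contain an element besides carbon and hydrogen, and the plain cyclopropyl and cyclobutyl rings.

What order might the barriers take? The forecaster reasoned that the order should go with how strongly each group pulls down the empty orbital of the carbon-nitrogen double bond. The forecaster expected that the 3-fluorophenyl member would come lowest, because its ring would be conjugated with that bond and its fluorine would add inductive withdrawal. The forecaster reasoned that the 1,3-dioxolan-2-yl member would come second, because its two oxygen atoms should pull electron density away from C8. The forecaster judged that cyclobutyl and cyclopropyl would both act as saturated donors and raise the barrier. The forecaster argued that the cyclopropyl ring would be the stronger donor through its bent ring bonds, so cyclobutyl should come third and cyclopropyl last.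

Convention before any energy: here the level is ωB97M-V/def2-TZVP//B3LYP-D3(BJ)/def2-SVP in the gas phase, energies are told in electronic energy and a barrier is measured from the separated molecules, save where something else is named. The members are compared by their endo transition states, and the exo ones are left out.

Now the sequence of barriers.

The blind forecast that the barriers would rise in the order the 3-fluorophenyl member, the 1,3-dioxolan-2-yl member, the cyclobutyl member and the cyclopropyl member holds as far as the calculation tells them apart: in rising order of the barrier in electronic energy above the separated molecules at ωB97M-V/def2-TZVP//B3LYP-D3(BJ)/def2-SVP in the gas phase: the 3-fluorophenyl member, 25.6 kcal/mol, and the cyclobutyl member, 25.7 kcal/mol, and the 1,3-dioxolan-2-yl member, 25.8 kcal/mol, about the same; the cyclopropyl member, 28.2 kcal/mol.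

Across the four members that leaves a range of 2.6 kcal/mol between the lowest and the highest value of the barrier in electronic energy above the separated molecules at ωB97M-V/def2-TZVP//B3LYP-D3(BJ)/def2-SVP in the gas phase in the series. Beside it, the calculation also holds a range of 4.1 kcal/mol between the lowest and the highest value of the barrier in electronic energy above the separated molecules at B3LYP-D3(BJ)/def2-SVP in the gas phase in the series.

Which other quantity moves with the barrier from member to member? One at a time, with the reaction energy to begin. In rising order of the reaction energy in electronic energy between the separate, relaxed molecules of the two sides at ωB97M-V/def2-TZVP//B3LYP-D3(BJ)/def2-SVP in the gas phase: the 1,3-dioxolan-2-yl member, -35.5 kcal/mol; the cyclobutyl member, -32.7 kcal/mol, and the cyclopropyl member, -32.5 kcal/mol, and the 3-fluorophenyl member, -32.0 kcal/mol, about the same.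

Bond orders and charges come next, and they need a definition: the bond orders are of Wiberg's kind, in the IAO basis and the charges are IAO charges, at B3LYP-D3(BJ)/def2-SVP.

How far have the forming bonds come, and where does each transition state sit on the path? Starting with the first pair, the two forming bonds have made 39% of their change in bond order on average at the transition state of the 1,3-dioxolan-2-yl member, and the transition state of the 1,3-dioxolan-2-yl member is early. In the same pair, the two forming bonds have made 39% of their change in bond order on average at the transition state of the 3-fluorophenyl member, and the transition state of the 3-fluorophenyl member is early. Over to the carbon rings: the two forming bonds have made 41% of their change in bond order on average at the transition state of the cyclopropyl member, and the transition state of the cyclopropyl member is central. Then, the two forming bonds have made 40% of their change in bond order on average at the transition state of the cyclobutyl member, and the transition state of the cyclobutyl member is central.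

How evenly do the two bonds change? In rising order of the synchronicity at the transition state: the 3-fluorophenyl member, 0.54; the cyclopropyl member, 0.88, and the cyclobutyl member, 0.89, about the same; the 1,3-dioxolan-2-yl member, 0.95. Two members have a fact of their own here. C9-C8 and C3-N7 are about equally far along at the transition state of the 1,3-dioxolan-2-yl member. At the transition state of the 3-fluorophenyl member, C3-N7 is further along than C9-C8.

Now the distance across C3-N7 itself. In the optimised structures, in rising order of the length of C3-N7 at the transition state: the 3-fluorophenyl member, 1.83 Å; the cyclopropyl member, 2.00 Å, and the cyclobutyl member, 2.02 Å, about the same; the 1,3-dioxolan-2-yl member, 2.15 Å.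

Charges last, atom by atom, with the members side by side. Starting at the nitrogen, in rising order of the charge on N7 at the transition state: the 1,3-dioxolan-2-yl member, -0.29 e; the cyclobutyl member, -0.25 e, and the cyclopropyl member, -0.25 e, about the same; the 3-fluorophenyl member, -0.20 e. On the carbon bonded to it, in rising order of the charge on C8 at the transition state: the 1,3-dioxolan-2-yl member, -0.02 e, and the 3-fluorophenyl member, 0.00 e, about the same; the cyclobutyl member, 0.03 e, and the cyclopropyl member, 0.03 e, about the same. At C9, the diene carbon that bonds to C8, in rising order of the charge on C9 at the transition state: the 3-fluorophenyl member, -0.33 e, and the cyclobutyl member, -0.32 e, and the cyclopropyl member, -0.32 e, about the same; the 1,3-dioxolan-2-yl member, -0.29 e. The other diene end is C3, where the calculation has a charge of -0.19 e on C3 at the transition state of the 1,3-dioxolan-2-yl member and a charge of -0.17 e on C3 at the transition state of the 3-fluorophenyl member. The carbon rings carry a charge of -0.18 e on C3 at the transition state of the cyclopropyl member and a charge of -0.18 e on C3 at the transition state of the cyclobutyl member.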